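Look at the two molecules before anything else. In `CC(=O)[C:6](C(C)=O)=[S+:2][O-:4]`, C6 carries two acetyl groups and a double bond to S2; S2 bears a positive formal charge, and O4 next to it a negative one. In `CS[CH:1]=[CH2:3]`, C1 carries the methylthio group, and C3 is a bare methylene end, joined to C1 by a double bond. The whole step reads `CC(=O)[C:6](C(C)=O)=[S+:2][O-:4].CS[CH:1]=[CH2:3]>>CS[C@H:1]1[O:4][S:2][C:6](C(C)=O)(C(C)=O)[CH2:3]1`.

The step drawn here, read from left to right, is a 1,3-dipolar cycloaddition of a sulfine (a thiocarbonyl oxide) to an alkene.

What changes in the drawing? The new bonds are C6-C3 and O4-C1, and a ring of five atoms closes: C1, O4, S2, C6, C3. C6-S2 drops to a single bond, and so does C3-C1. The two acetyl groups stay on C6, and the methylthio group stays on C1. The transition state is exo, with methylthio as the reference group.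

So how high is the barrier? And when you say "the barrier", which number do you mean, given that one saddle point can be quoted in several ways? Let us fix the convention: unless something else is named, barriers are counted from the separated molecules and given in electronic energy, in the gas phase, at ωB97M-V/def2-TZVP//B3LYP-D3(BJ)/def2-SVP. On that footing the calculation gives a barrier of 13.3 kcal/mol above the separated molecules, in electronic energy at ωB97M-V/def2-TZVP//B3LYP-D3(BJ)/def2-SVP in the gas phase.

Now go through the kinds of energy, one at a time. With zero-point energy you arrive at a barrier of 14.7 kcal/mol above the separated molecules, in electronic energy with zero-point energy at ωB97M-V/def2-TZVP//B3LYP-D3(BJ)/def2-SVP in the gas phase. Enthalpy is next, and there you find a barrier of 14.0 kcal/mol above the separated molecules, in enthalpy at ωB97M-V/def2-TZVP//B3LYP-D3(BJ)/def2-SVP in the gas phase. What about free energy? Here the saddle point stands at a barrier of 28.8 kcal/mol above the separated molecules, in free energy (harmonic, 1 atm) at ωB97M-V/def2-TZVP//B3LYP-D3(BJ)/def2-SVP in the gas phase. Treat the low modes differently and you read a barrier of 28.8 kcal/mol above the separated molecules, in free energy (low modes after Grimme, 1 atm) at ωB97M-V/def2-TZVP//B3LYP-D3(BJ)/def2-SVP in the gas phase.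

One more choice remains. A standard state fixes the reference concentration of each dissolved species at which its free energy is counted. Change it and you have a barrier of 26.9 kcal/mol above the separated molecules, in free energy (harmonic, 1 M) at ωB97M-V/def2-TZVP//B3LYP-D3(BJ)/def2-SVP in the gas phase. With the low modes treated as before, the same change gives a barrier of 26.9 kcal/mol above the separated molecules, in free energy (low modes after Grimme, 1 M) at ωB97M-V/def2-TZVP//B3LYP-D3(BJ)/def2-SVP in the gas phase.

And where does the count start? So far every count began at the separated molecules. The two partners also form a complex, and that is a second starting point. From it the calculation has a barrier of 21.4 kcal/mol above the complex of the two partners, in electronic energy at ωB97M-V/def2-TZVP//B3LYP-D3(BJ)/def2-SVP in the gas phase. In free energy, the same starting point gives a barrier of 23.4 kcal/mol above the complex of the two partners, in free energy (harmonic, 1 atm) at ωB97M-V/def2-TZVP//B3LYP-D3(BJ)/def2-SVP in the gas phase.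

Where does the step lead? It leads to the ring of `CS[C@@H]1CC(C(C)=O)(C(C)=O)SO1`. The path shows a reaction energy that comes to -32.1 kcal/mol between the minima at the two ends of the path, in electronic energy at B3LYP-D3(BJ)/def2-SVP in the gas phase. It also shows a reaction energy that comes to -30.8 kcal/mol between the minima at the two ends of the path, in electronic energy at ωB97M-V/def2-TZVP//B3LYP-D3(BJ)/def2-SVP in the gas phase.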